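What exactly is drawn? The step reads `C[c:8]1[n:2][n:4][n:6](-c2ccccc2-c2cc(F)cc(F)c2)[n:9]1>>C[C:8]#[N+:9][N-:6]c1ccccc1-c1cc(F)cc(F)c1.[N:2]#[N:4]`. The left side holds a five-membered ring of one carbon and four nitrogen atoms. C8 carries a methyl group. N6 carries a phenyl ring, and the ortho carbon of that ring bears a second phenyl ring with two fluorine atoms. N2, N4 and N9 carry no group at all. N9 stands between C8 and N6, while N2 is joined to C8 and N4 to N6. Two bonds must break: C8-N2 and N6-N4. On the right, N2 and N4 stand alone as a molecule with a triple bond between them, and C8-N9 is drawn as a triple bond. N9 carries a formal positive charge there, and N6, joined to N9 and to its aryl ring, carries a formal negative charge.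

The step drawn here, read from left to right, is a loss of dinitrogen from a 2-substituted tetrazole to a nitrile imine.

A sceptic asks what this drawing leaves open. How high is the saddle point between the two sides? When someone says "the barrier", which energy is meant, counted from where, and in which medium? If the energy comes from other levels on the same geometries, what number appears? What does a continuum of solvent around the molecule do to it? And where does the step end?

A height needs its terms: here the level is ωB97M-V/def2-TZVP//B3LYP-D3(BJ)/def2-SVP in the gas phase, energies are told in electronic energy and a barrier is measured from the reactant at its lowest located minimum, save where something else is named. The step carries a barrier that comes to 44.4 kcal/mol above the reactant at its lowest located minimum, in electronic energy at ωB97M-V/def2-TZVP//B3LYP-D3(BJ)/def2-SVP in the gas phase.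

Is that figure tied to one functional? The geometries can stay fixed while the method for the energy changes, so the question can be put directly. The barrier in electronic energy above the reactant at its lowest located minimum in the gas phase, always with the saddle point and the minima on both sides as optimised at B3LYP-D3(BJ)/def2-SVP, comes to 35.8 kcal/mol at B3LYP-D3(BJ)/def2-SVP, 42.1 kcal/mol at M06-2X/6-311+G(d,p), 42.1 kcal/mol at PBE0-D3(BJ)/def2-TZVP, 44.4 kcal/mol at ωB97X-D/def2-TZVP and 44.4 kcal/mol at ωB97M-V/def2-TZVP.

How far does each of these stand from the level that supplied the geometries? Each shift has to be stated on its own terms. Set against B3LYP-D3(BJ)/def2-SVP, M06-2X/6-311+G(d,p)//B3LYP-D3(BJ)/def2-SVP raises the barrier, counted from the reactant at its lowest located minimum, by 6.3 kcal/mol; both barriers are in electronic energy in the gas phase. Next, set against B3LYP-D3(BJ)/def2-SVP, PBE0-D3(BJ)/def2-TZVP//B3LYP-D3(BJ)/def2-SVP raises the barrier, counted from the reactant at its lowest located minimum, by 6.3 kcal/mol; both barriers are in electronic energy in the gas phase. Last, set against B3LYP-D3(BJ)/def2-SVP, ωB97X-D/def2-TZVP//B3LYP-D3(BJ)/def2-SVP raises the barrier, counted from the reactant at its lowest located minimum, by 8.6 kcal/mol; both barriers are in electronic energy in the gas phase.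

What of a surrounding medium? Two solvents and two continuum treatments of each make four separate questions. The barrier, counted from the reactant at its lowest located minimum, rises by 2.4 kcal/mol on the way from the gas phase into a conductor-like polarizable continuum model of acetonitrile, at B3LYP-D3(BJ)/def2-SVP, in electronic energy. In the second treatment of that solvent, the barrier, counted from the reactant at its lowest located minimum, rises by 3.0 kcal/mol on the way from the gas phase into the SMD (solvation model based on density) continuum model of acetonitrile, at B3LYP-D3(BJ)/def2-SVP, in electronic energy. Turning to the other solvent, the barrier, counted from the reactant at its lowest located minimum, rises by 1.4 kcal/mol on the way from the gas phase into a conductor-like polarizable continuum model of toluene, at B3LYP-D3(BJ)/def2-SVP, in electronic energy. In its second treatment, the barrier, counted from the reactant at its lowest located minimum, rises by 1.7 kcal/mol on the way from the gas phase into the SMD (solvation model based on density) continuum model of toluene, at B3LYP-D3(BJ)/def2-SVP, in electronic energy.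

One question remains: where does the step lead? The step has a reaction energy that comes to 17.9 kcal/mol between the minima at the two ends of the path, in electronic energy at ωB97M-V/def2-TZVP//B3LYP-D3(BJ)/def2-SVP in the gas phase. The path shows a reaction energy that comes to 14.9 kcal/mol between the minima at the two ends of the path, in electronic energy at B3LYP-D3(BJ)/def2-SVP in the gas phase.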